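I start with the drawing: `O=C1CC[N+:2](=[CH2:3])[N-:5]1.COC(OC)[C:7]#[CH:6]>>COC(OC)[C:7]1=[CH:6][N:5]2C(=O)CC[N:2]2[CH2:3]1`. N2 carries the positive charge and holds the methylene carbon C3. N5 carries the negative charge and sits next to the carbonyl group. The first molecule has a ring of five atoms. In the second molecule, C6 is the alkyne end with its hydrogen, and C7 bears the dimethoxymethyl group. Two bonds form: C3-C7 and N5-C6. C3-N2 drops to a single bond. C6 and C7 remain joined by a double bond in the product. A new five-membered ring closes.

As drawn, from left to right, this step is a 1,3-dipolar cycloaddition of an azomethine imine to an alkyne.

Now the forecaster's view of the structures. The forecaster reasoned that the acetal group was only mildly withdrawing and did not conjugate. It judged the alkyne close to unactivated and the cyclic dipole moderately reactive. It expected a concerted passage with a barrier set by those two judgements. The forecaster reasoned that pi bonds were traded for sigma bonds and that the charge separation of the dipole was quenched. It expected a downhill reaction on those grounds. The forecaster thought the lost carbonyl conjugation at N5 should cost something.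

I need a convention before I commit to any energy: the setting, unless another is named: electronic energy, ωB97M-V/def2-TZVP//B3LYP-D3(BJ)/def2-SVP, the gas phase, with a barrier measured from the separated molecules. The calculation gives a barrier of 6.8 kcal/mol above the separated molecules, in electronic energy at ωB97M-V/def2-TZVP//B3LYP-D3(BJ)/def2-SVP in the gas phase. On the height of the climb, the blind forecast of 17.0 kcal/mol for the barrier in electronic energy above the separated molecules at ωB97M-V/def2-TZVP//B3LYP-D3(BJ)/def2-SVP in the gas phase came out 10.2 kcal/mol too high.

Next I go through the kinds of energy. Zero-point energy is the vibrational energy that a molecule keeps even in its lowest state. With that term included, I get a barrier of 8.1 kcal/mol above the separated molecules, in electronic energy with zero-point energy at ωB97M-V/def2-TZVP//B3LYP-D3(BJ)/def2-SVP in the gas phase. Enthalpy comes next, and I write down a barrier of 7.6 kcal/mol above the separated molecules, in enthalpy at ωB97M-V/def2-TZVP//B3LYP-D3(BJ)/def2-SVP in the gas phase. Then I take free energy and record a barrier of 21.0 kcal/mol above the separated molecules, in free energy (harmonic, 1 atm) at ωB97M-V/def2-TZVP//B3LYP-D3(BJ)/def2-SVP in the gas phase. I treat the low modes differently and note a barrier of 21.8 kcal/mol above the separated molecules, in free energy (low modes after Grimme, 1 atm) at ωB97M-V/def2-TZVP//B3LYP-D3(BJ)/def2-SVP in the gas phase. A change of standard state gives a barrier of 19.1 kcal/mol above the separated molecules, in free energy (harmonic, 1 M) at ωB97M-V/def2-TZVP//B3LYP-D3(BJ)/def2-SVP in the gas phase. With both changes made, I have a barrier of 19.9 kcal/mol above the separated molecules, in free energy (low modes after Grimme, 1 M) at ωB97M-V/def2-TZVP//B3LYP-D3(BJ)/def2-SVP in the gas phase.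

Now the starting point of the count. The two partners also form a complex, a minimum at the reactant end of the path. I move the zero there and find a barrier of 15.7 kcal/mol above the complex of the two partners, in electronic energy at ωB97M-V/def2-TZVP//B3LYP-D3(BJ)/def2-SVP in the gas phase. For the same zero I also write down a barrier of 18.2 kcal/mol above the complex of the two partners, in free energy (harmonic, 1 atm) at ωB97M-V/def2-TZVP//B3LYP-D3(BJ)/def2-SVP in the gas phase.

How far apart do the two zeros lie?

Counted from the complex of the two partners the barrier in electronic energy at B3LYP-D3(BJ)/def2-SVP in the gas phase is 11.2 kcal/mol higher than counted from the separated molecules. The depth of the complex is no sharp number here: in a double-zeta basis close partners borrow each other's basis functions, and that lowers both the complex and the transition state by a few kcal/mol against the separated molecules.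

Now I follow the step to its end.

I record a -52.9 kcal/mol reaction energy between the minima at the two ends of the path, in electronic energy at ωB97M-V/def2-TZVP//B3LYP-D3(BJ)/def2-SVP in the gas phase.

I also note a -53.3 kcal/mol reaction energy between the minima at the two ends of the path, in electronic energy at B3LYP-D3(BJ)/def2-SVP in the gas phase.

Then I take a -61.7 kcal/mol reaction energy between the separate, relaxed molecules of the two sides, in electronic energy at ωB97M-V/def2-TZVP//B3LYP-D3(BJ)/def2-SVP in the gas phase.

The blind forecast of -42.0 kcal/mol for the reaction energy in electronic energy between the separate, relaxed molecules of the two sides at ωB97M-V/def2-TZVP//B3LYP-D3(BJ)/def2-SVP in the gas phase came out 19.7 kcal/mol too high.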